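`C[C:4](=O)[OH:1].C/[CH:9]=[CH:2]/N`

A four-atom ring of C4, O1, C9 and C2: the forecaster thought at once that such a ring should be costly to reach. I want to follow that thought before I look at any number.

Let me fix the names. In what follows, partner A is `C[C:4](=O)[OH:1]`, which bears O1 and C4, and partner B is `C/[CH:9]=[CH:2]/N`, which bears C2 and C9. The whole change is `C[C:4](=O)[OH:1].C/[CH:9]=[CH:2]/N>>C[C:4](=O)[C@@H:2](N)[C@H:9](C)[OH:1]`. I read it off the drawing. C4-C2 forms. O1-C9 forms. C4-O1 breaks. The hydroxyl group leaves the carbonyl carbon and ends on the alkene carbon that carries the methyl group. The acetyl carbon ends on the alkene carbon that carries the amino group. The reacting atoms form a ring of four atoms at the saddle point.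

Now the forecaster's case for the barrier. It reasoned that the four atoms would overlap poorly. The forecaster argued that the alkene's nucleophilic carbon should be the one remote from nitrogen, and that the carbonyl carbon would here attach to the other one. The forecaster concluded that the polarity of the two molecules would be paired the wrong way round. It thought the hydroxyl group would be a reluctant leaving group, and it reasoned that no proton transfer would help it off. The forecaster expected a barrier above that of ordinary polar additions.

Then the geometry. The forecaster pictured the migrating oxygen as caught between its old and its new carbon. It reasoned that the breaking bond should stay the shorter of the two, since the carbonyl carbon would keep some hold on oxygen until the new carbon-carbon bond had developed. The forecaster judged bond making and bond breaking to be balanced, and it expected no strong release of energy toward the product. From that it expected a saddle point in the middle of the path.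

I commit to the geometry next. I start with the new bond to oxygen. The optimised saddle point has O1-C9 at 2.00 Å at the transition state. On that distance, the forecast of 2.05 Å for O1-C9 was 0.05 Å too long, which counts as a hit. Next the old bond to oxygen. It starts from C4-O1 at 1.34 Å at the reactant end of the path, and the saddle point shows C4-O1 at 1.59 Å at the transition state. The forecast of 1.95 Å for C4-O1 was 0.36 Å too long. The carbon-carbon contact completes the ring, with C4-C2 at 1.85 Å.

How far have the bonds come? One convention is needed here: bond orders are Wiberg bond orders in the IAO basis and charges are IAO charges, at B3LYP-D3(BJ)/def2-SVP. By that count, C4-C2 has covered 58% of the way to its product bond order at the transition state, and O1-C9 has covered 34% of the way to its product bond order. For the bond that breaks, C4-O1 has covered 40% of the way to its product bond order. Over the set, the three forming and breaking bonds have made 44% of their change in bond order on average. As to where the saddle point lies: the blind forecast that the transition state would be central holds: the saddle point is central.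

Now the energy. The convention comes once: what follows is electronic energy at ωB97M-V/def2-TZVP on geometries from B3LYP-D3(BJ)/def2-SVP in the gas phase wherever nothing else is named, with each barrier counted from the complex of the two partners. I look at what each molecule pays to reach its shape in the ring. In the calculation, the electronic distortion energy of partner A at B3LYP-D3(BJ)/def2-SVP in the gas phase, 35.6 kcal/mol, is larger than that of partner B, 21.3 kcal/mol. Against these stands an electronic interaction energy of -2.9 kcal/mol between the two distorted partners at the transition state at B3LYP-D3(BJ)/def2-SVP in the gas phase. The two ends of the path are separated by a reaction energy of 5.0 kcal/mol in electronic energy between the minima at the two ends of the path at ωB97M-V/def2-TZVP//B3LYP-D3(BJ)/def2-SVP in the gas phase. What remains is the climb itself. The calculation finds a barrier in electronic energy above the complex of the two partners at ωB97M-V/def2-TZVP//B3LYP-D3(BJ)/def2-SVP in the gas phase that comes to 61.7 kcal/mol. Set against this number, the blind forecast of 50.0 kcal/mol for the barrier in electronic energy above the complex of the two partners at ωB97M-V/def2-TZVP//B3LYP-D3(BJ)/def2-SVP in the gas phase was 11.7 kcal/mol too low.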